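How close can someone get to the barrier and the new bond's length for this radical addition, working from the drawn structures alone?

Let us begin with what the forecaster could see. It could see the structures and the bonds that change. It could see no number of the calculation. Here is the step: `C1(N[c:6]2c(S(N=1)(=O)=O)cc([cH:5][cH:1]2)Cl)SCc1ccccc1.F[C:2](F)F>>C1(Cl)=[CH:5][C@H:1]([C:6]2C(=C1)S(=O)(N=C(N2)SCc1ccccc1)=O)[C:2](F)(F)F`. The step is an addition of a small carbon radical to a ring carbon of a six-membered aromatic ring.

Read the drawing slowly. The ring that reacts bears the chlorine, the ring nitrogen and the sulfonyl sulfur. C6 carries that nitrogen, and C1 bears a hydrogen and is bonded to both C6 and C5. The bond that forms is C1-C2, to the carbon of the trifluoromethyl radical. In the product C6-C1 turns into a single bond, and so does C1-C5. The product is drawn with its unpaired electron on C6.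

Now the forecaster's reasoning. It reasoned that the radical would be strongly electrophilic and would seek electron-rich positions. It thought the nitrogen ortho to C1 would raise the electron density at C1. It also expected that nitrogen to stabilise the developing radical at C6. The sulfonyl group and the chlorine were expected to reduce the polar attraction somewhat. The forecaster judged C1 to be unhindered. It concluded that the barrier should be close to that of a simple arene, or slightly lower. It argued that dispersion and polar attraction should lower the transition state relative to the separated partners. The forecaster reasoned that a strong new bond would make the addition considerably exothermic. It therefore expected an early transition state with a long forming bond.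

Now we can turn to the calculation. Behind energies and coordinates stands OrbMol v2, which is a neural network potential. Barriers count from the separated molecules, as gas-phase electronic energy.

The addition has a barrier of 2.8 kcal/mol. The blind forecast of 2.5 kcal/mol for the barrier lay 0.3 kcal/mol too low. For the whole step there is a -24.6 kcal/mol reaction energy between the separate, relaxed molecules of the two sides. The path was followed from a single initial conformer.

The ring bonds come next. One of them gives C6-C1 measuring 1.39 Å at the path's start, C6-C1 measuring 1.42 Å at the transition state and C6-C1 measuring 1.50 Å at the product end. The other gives C1-C5 at 1.38 Å at the reactant end of the path, C1-C5 measuring 1.41 Å in the transition state and C1-C5 measuring 1.50 Å in the path's last minimum.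

That leaves the new bond, with a C1-C2 length of 1.54 Å in the path's last minimum and C1-C2 measuring 2.22 Å in the transition structure. The guess of 2.30 Å for C1-C2 was 0.08 Å too long. The potential was trained to match ωB97M-V in def2-TZVPD. The energy of the separated reactants was raised by four tenths of a kcal/mol, a shift fitted to DFT on like steps.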